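`CC(C)[c:6]1[n:3][n:2](C)[c:8](=O)[o:5]1`

Student: Which bonds change when this ring gives up carbon dioxide, and how do I read its barrier?

Tutor: Start with the groups on the drawing: an isopropyl group sits on C6, a methyl group sits on N2, and C8 carries a carbonyl oxygen outside the ring. Here is the step as drawn: `CC(C)[c:6]1[n:3][n:2](C)[c:8](=O)[o:5]1>>CC(C)[C:6]#[N+:3][N-:2]C.O=[C:8]=[O:5]`. As drawn, from left to right, this step is a loss of carbon dioxide from a 1,3,4-oxadiazol-2(3H)-one to a nitrile imine.

The reactant, `CC(C)[c:6]1[n:3][n:2](C)[c:8](=O)[o:5]1`, is a five-membered ring that runs from C6 to N3, N2, C8 and O5, and closes back onto C6. Two bonds break, C6-O5 and N2-C8, and no new bond forms. One product is `O=[C:8]=[O:5]`, built from C8, O5 and the carbonyl oxygen, and in it C8-O5 rises to a double bond. The other product, `CC(C)[C:6]#[N+:3][N-:2]C`, is an open chain of C6, N3 and N2. C6-N3, drawn double in the ring, rises to a triple bond. N3 bears a formal positive charge and N2 a formal negative charge.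

The level is B3LYP-D3(BJ)/def2-SVP throughout, and the kind of energy is electronic; a solvent model enters by single points alone, on the geometries optimised in the gas phase; as its zero a barrier has the reactant at its lowest located minimum. This step's barrier stands at 53.7 kcal/mol in the gas phase and at 51.3 kcal/mol in a conductor-like polarizable continuum model of toluene; that makes a shift of -2.4 kcal/mol. In the class as counted, 111 steps, a median shift of -2.1 kcal/mol is found, and a span of -2.8 kcal/mol to -1.4 kcal/mol for eight of ten; this step is one of the counted; it lies within that span. Should a further step of the class come up, the class's rule gives that step's barrier in the conductor-like model of toluene as the one in the gas phase less 2.1 kcal/mol, in most cases within 0.7 kcal/mol, the farthest that the span runs from its median; the margin takes up the spread of the shift: how near a continuum model comes to a real solvent is another matter. For the step at hand, 53.7 kcal/mol less 2.1 kcal/mol gives 51.6 kcal/mol; the calculation in the conductor-like model of toluene gives 51.3 kcal/mol; the two lie 0.3 kcal/mol apart, inside the margin; had nothing been taken off, 2.4 kcal/mol would lie between the two.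

How often such an estimate holds was counted on some computed cases of the class; for further cases it may hold less often.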